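What did the forecaster have to go on? It saw the alcohol `CO[CH2:4][C@@H:8](C)[OH:5]`, the ketone `CO[CH2:4][C:8](C)=[O:5]` and the hydrogen molecule `[H][H]`, together with the bonds that change. It saw no energy, no distance and no bond order from any calculation.

The drawn structures settle this much. O5-H5 breaks and C4-H4 breaks, and the new bond H4-H5 forms the hydrogen molecule. C8-H8 breaks and C4-H8 forms, so the hydrogen on the carbinol carbon ends on the carbon next to the methoxy oxygen. C8-O5 rises to a double bond.

How high would the barrier be? The forecaster reasoned that a shuffle of several hydrogens in one event should be very costly. It argued that plain loss of hydrogen from an alcohol should already cost a great deal, and that a hydrogen shift from C8 to C4 on top of it should cost still more. The forecaster thought that the methoxy and methyl groups would help only slightly. Where would the saddle point lie? The forecaster assumed a step that costs energy overall, so it expected a late transition state. From that it inferred that C4-H8 should already be fairly short, and that C4-H4 should be well stretched with H4 engaged with H5.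

What has to be known now is the geometry of the saddle point. The reacting atoms form a ring of six atoms there, and the optimised structure has a single imaginary frequency of 702i cm-1. Take the arriving hydrogen at C4, where the calculation finds C4-H8 measuring 1.89 Å at the transition state. On this distance, the forecast of 1.35 Å for C4-H8 is 0.54 Å shorter than the calculated value. Then the departing hydrogen: starting from C4-H4 measuring 1.12 Å at the reactant end of the path, the bond reaches C4-H4 measuring 2.15 Å at the transition state. The forecast of 1.50 Å for C4-H4 is 0.65 Å shorter than the calculated value. The remaining contacts are H4-H5 measuring 0.86 Å, O5-H5 measuring 1.59 Å and C8-H8 measuring 1.15 Å.

How far has each bond come? A convention is needed for that: by bond order is meant the Wiberg bond order in the IAO basis, by charge the IAO charge, at B3LYP-D3(BJ)/def2-SVP. For the hydrogen molecule, H4-H5 has covered 75% of the way to its product bond order at the transition state, and O5-H5 has covered 77% of the way to its product bond order. At C4, C4-H4 has covered 85% of the way to its product bond order, while C4-H8 has covered 13% of the way to its product bond order. For the carbinol carbon, C8-H8 has covered 17% of the way to its product bond order. As to the sequence, along the path C4-H8 lags behind C4-H4, and along the path C8-H8 and C4-H8 change together. Over the whole set, on average the several forming and breaking bonds stand at 53% of their change in bond order at the transition state. Concerning the place of the saddle point, the blind forecast that the transition state would be late does not hold: the transition state is central.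

What remains is the height, and that too needs a convention: what follows is electronic energy at ωB97M-V/def2-TZVP on geometries from B3LYP-D3(BJ)/def2-SVP in the gas phase wherever nothing else is named, with each barrier counted from the minimum at the reactant end of the path. Two other functionals give an 85.7 kcal/mol barrier in electronic energy above the minimum at the reactant end of the path at B3LYP-D3(BJ)/def2-SVP in the gas phase and a 95.0 kcal/mol barrier in electronic energy above the minimum at the reactant end of the path at M06-2X/def2-TZVP//B3LYP-D3(BJ)/def2-SVP in the gas phase. The computed climb is a 91.9 kcal/mol barrier in electronic energy above the minimum at the reactant end of the path at ωB97M-V/def2-TZVP//B3LYP-D3(BJ)/def2-SVP in the gas phase. For that height, the blind forecast of 108.0 kcal/mol for the barrier in electronic energy above the minimum at the reactant end of the path at ωB97M-V/def2-TZVP//B3LYP-D3(BJ)/def2-SVP in the gas phase lies 16.1 kcal/mol over the calculated value.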